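Take one diene, `[CH2:9]=[CH:5]/[CH:2]=[CH:4]/C(F)(F)F`, and one alkene that carries a bromine and an aldehyde group on the same carbon, `[CH2:8]=[C:7](Br)C=O`. In the diene, C9 is the methylene end and C4 is the end with the trifluoromethyl group. In the alkene, C7 bears the bromine and the aldehyde group, and C8 is the methylene end. What can differ between the paths? Two things. One is the pairing of the ends. On the meta paths C9-C7 and C4-C8 form, as in `FC(F)(F)/[CH:4]=[CH:2]/[CH:5]=[CH2:9].O=C[C:7](Br)=[CH2:8]>>O=C[C@:7]1(Br)[CH2:9][CH:5]=[CH:2][C@@H:4](C(F)(F)F)[CH2:8]1`. On the ortho paths C9-C8 and C4-C7 form, as in `FC(F)(F)/[CH:4]=[CH:2]/[CH:5]=[CH2:9].O=C[C:7](Br)=[CH2:8]>>O=C[C@@:7]1(Br)[C@@H:4](C(F)(F)F)[CH:2]=[CH:5][CH2:9][CH2:8]1`. The other is the name of the approach: each pairing comes as an exo path and an endo path, four paths in all.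

What do they share? At each transition state the reacting atoms form a ring of six atoms, with the diene s-cis. On each path C5-C2 rises to a double bond, and C9-C5, C2-C4 and C7-C8 drop to single bonds.

Keep three questions in mind as you go. How long are the two new bonds at each transition state? How high is each barrier from the common starting point? And what reaction energy belongs to each path?

Before the geometry, you need one convention: the charges are IAO charges and the bond orders are of Wiberg's kind, in the IAO basis, at B3LYP-D3(BJ)/def2-SVP. The transition state is early in all four paths.

Now walk through the four. The path to `O=C[C@:7]1(Br)[CH2:9][CH:5]=[CH:2][C@@H:4](C(F)(F)F)[CH2:8]1` shows 2.55 Å for C9-C7 and 2.06 Å for C4-C8 at the transition state of the exo meta path. On the way to `O=C[C@:7]1(Br)[CH2:8][CH2:9][CH:5]=[CH:2][C@@H:4]1C(F)(F)F`, the saddle point has 1.95 Å for C9-C8 and 2.87 Å for C4-C7 at the transition state of the endo ortho path. The route to `O=C[C@:7]1(Br)[CH2:8][CH2:9][CH:5]=[CH:2][C@H:4]1C(F)(F)F` comes to 1.96 Å for C9-C8 and 2.75 Å for C4-C7 at the transition state of the exo ortho path. The route to `O=C[C@@:7]1(Br)[CH2:9][CH:5]=[CH:2][C@@H:4](C(F)(F)F)[CH2:8]1` has 2.57 Å for C9-C7 and 2.06 Å for C4-C8 at the transition state of the endo meta path.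

How high are the barriers? Energies come in now, with their own convention: what follows is electronic energy at ωB97M-V/def2-TZVP on geometries from B3LYP-D3(BJ)/def2-SVP in the gas phase wherever nothing else is named, with each barrier counted from the separated molecules. The calculation arrives at a 17.4 kcal/mol barrier in electronic energy above the separated molecules at ωB97M-V/def2-TZVP//B3LYP-D3(BJ)/def2-SVP in the gas phase on the exo meta path. For the second path you get a 17.0 kcal/mol barrier in electronic energy above the separated molecules at ωB97M-V/def2-TZVP//B3LYP-D3(BJ)/def2-SVP in the gas phase on the endo ortho path. Then comes an 18.2 kcal/mol barrier in electronic energy above the separated molecules at ωB97M-V/def2-TZVP//B3LYP-D3(BJ)/def2-SVP in the gas phase on the exo ortho path. The remaining path shows a 16.6 kcal/mol barrier in electronic energy above the separated molecules at ωB97M-V/def2-TZVP//B3LYP-D3(BJ)/def2-SVP in the gas phase on the endo meta path.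

Now set the paths side by side. Take the two endo paths: the barrier in electronic energy above the separated molecules at ωB97M-V/def2-TZVP//B3LYP-D3(BJ)/def2-SVP in the gas phase of the endo meta path and that of the endo ortho path lie 0.4 kcal/mol apart, which counts as about the same. The endo meta path and the endo ortho path lie too close to name a winner. Take the two meta paths: the barrier in electronic energy above the separated molecules at ωB97M-V/def2-TZVP//B3LYP-D3(BJ)/def2-SVP in the gas phase of the endo meta path and that of the exo meta path lie 0.8 kcal/mol apart, which counts as about the same. One more pair deserves your attention: the barrier in electronic energy above the separated molecules at ωB97M-V/def2-TZVP//B3LYP-D3(BJ)/def2-SVP in the gas phase on the endo meta path, 16.6 kcal/mol, is lower than that on the exo ortho path, 18.2 kcal/mol.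

Which new bond has come further on each path? Read the meta paths: at the transition state of the exo meta path, C9-C7 is less advanced than C4-C8, and at the transition state of the endo meta path, C9-C7 is less advanced than C4-C8. Read the ortho paths: at the transition state of the endo ortho path, C9-C8 is further along than C4-C7, and C9-C8 is further along than C4-C7 at the transition state of the exo ortho path.

Finally, what reaction energy belongs to each path? In rising order of the reaction energy in electronic energy between the separate, relaxed molecules of the two sides at ωB97M-V/def2-TZVP//B3LYP-D3(BJ)/def2-SVP in the gas phase: the exo meta path, -50.3 kcal/mol, and the endo meta path, -50.2 kcal/mol, about the same; the endo ortho path, -46.2 kcal/mol, and the exo ortho path, -45.5 kcal/mol, about the same.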